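The forecaster could see the structures, the bonds that change, the level and the medium. It could see no number from the calculation. I start from the same drawing: `C[B:5](C)[C@@H:1]1[CH:7]=[CH:9][CH:8]=[C:6]1c1ccccc1>>C[B:5](C)[C@H:7]1[CH:1]=[C:6](c2ccccc2)[CH:8]=[CH:9]1`.

I read the left side. Boron carries two methyl groups and sits on C1. C1 also carries a hydrogen. The ring is five-membered. Going round it, I meet C1, C7, C9, C8 and C6, and then I am back at C1. The phenyl group stands on C6, next to C1. C7 is double-bonded to C9, and C8 is double-bonded to C6.

Now the right side. Boron sits on C7, and the phenyl group is still on C6. B5-C7 forms and B5-C1 breaks. C1-C6 and C9-C8 rise to double bonds. C7-C9 and C8-C6 drop to single bonds. The step drawn here, read from left to right, is a [1,5]-sigmatropic shift of a boryl group around a cyclopentadiene ring.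

Next, the forecaster's line of thought. The forecaster reasoned that the empty p orbital on boron would let the new bond start before the old one had gone. The forecaster pictured a bridged arrangement with boron over the edge between C1 and C7. Boron would share the electron pair of the breaking bond with both carbons. The forecaster thought the pi system of the ring would stabilise the transition state as well. Such a migration should be easier than a shift of carbon or of hydrogen. Both bonds to boron should be stretched beyond a normal single bond between boron and carbon. B5-C1 should be somewhat shorter than B5-C7. The forecaster judged the transition state central because the two bonds would be comparable in length. The forecaster inferred a figure for the barrier and for each of the two lengths from this picture.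

Now I go to the calculation, one item at a time. It has a saddle point with a single imaginary frequency of 232i cm-1. I look at that motion. Of the stretching of the two forming and breaking bonds in the imaginary mode, B5-C7 makes up 41%. Of the stretching of the two forming and breaking bonds in the imaginary mode, B5-C1 makes up 59%.

I take the bond that breaks. The reactant has a B5-C1 distance of 1.61 Å at the reactant end of the path. Next comes a B5-C1 distance of 1.81 Å at the transition state. The forecast of 2.10 Å for B5-C1 was 0.29 Å too long.

Now the bond that forms. The finished bond has a B5-C7 distance of 1.62 Å at the product end of the path. The saddle point has a B5-C7 distance of 1.75 Å at the transition state. The forecast of 2.30 Å for B5-C7 was 0.55 Å too long. B5-C7 at the transition state, 1.75 Å, is shorter than B5-C1, 1.81 Å. The forecast that B5-C1 would be the shorter of the two does not hold.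

Distances are settled, and I move on to electrons. By bond order is meant the Wiberg bond order in the IAO basis, by charge the IAO charge, at B3LYP-D3(BJ)/def2-SVP. The saddle point shows a B5-C7 bond order of 0.58 at the transition state and a B5-C1 bond order of 0.50. I go round the ring. The bonds drawn single on the left show a C1-C6 bond order of 1.28 and a C9-C8 bond order of 1.50. The bonds drawn double on the left show a C7-C9 bond order of 1.25 and a C8-C6 bond order of 1.35.

Charges come next, each atom at both points. For boron I note a charge of 0.34 e on B5 at the reactant end of the path, and then a charge of 0.27 e on B5 at the transition state. For the carbon that boron leaves I note a charge of -0.24 e on C1 at the reactant end of the path, and then a charge of -0.19 e on C1 at the transition state. For the carbon that boron reaches I note a charge of -0.14 e on C7 at the reactant end of the path, and then a charge of -0.20 e on C7 at the transition state.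

How far has the new bond come? B5-C7 has covered 62% of the way to its product bond order. And the old one? B5-C1 has covered 52% of the way to its product bond order. The two forming and breaking bonds have made 57% of their change in bond order on average. The blind forecast that the transition state would be central holds: this is a central transition state.

Energies remain. What follows is electronic energy at ωB97M-V/def2-TZVP on geometries from B3LYP-D3(BJ)/def2-SVP in the gas phase wherever nothing else is named, with each barrier counted from the minimum at the reactant end of the path. For the step as a whole I write down a reaction energy of 1.5 kcal/mol in electronic energy between the minima at the two ends of the path at ωB97M-V/def2-TZVP//B3LYP-D3(BJ)/def2-SVP in the gas phase. The climb to the saddle point comes out as a barrier of 3.6 kcal/mol in electronic energy above the minimum at the reactant end of the path at ωB97M-V/def2-TZVP//B3LYP-D3(BJ)/def2-SVP in the gas phase. The blind forecast of 12.0 kcal/mol for the barrier in electronic energy above the minimum at the reactant end of the path at ωB97M-V/def2-TZVP//B3LYP-D3(BJ)/def2-SVP in the gas phase was 8.4 kcal/mol too high.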